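Bonds to make and break in `C[C:1]#[N+:7][N-:5][C:6](c1ccc(Br)cc1)=[CH2:8]>>C[C:1]1=[N:7][N:5]=[C:6](c2ccc(Br)cc2)[CH2:8]1`: C1-C8 is the one bond to make, and nothing has to break outright. C1-N7, C6-C8 and N5-C6 change order as drawn.

As drawn, from left to right, this step is a 1,5-electrocyclisation of an N-vinyl nitrile imine.

Notes on the reactant, for later: it is an open chain of five atoms, running C1, N7, N5, C6, C8. C1 bears the methyl group and is triple-bonded to N7. N7 carries the formal plus charge and N5 the formal minus charge, and a single line joins the two nitrogens. N5 is singly bonded to C6. C6 bears the para-bromophenyl group and is double-bonded to C8, a methylene end with two hydrogens. The two ends of the chain, C1 and C8, are the atoms that have to meet. The rest of the molecule is a spectator as drawn: the methyl group, the aryl ring with its bromine, and the two hydrogens on C8 carry no bond that changes.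

Bond by bond: C1-C8 forms, joining the two chain ends. C1-N7 drops from a triple to a double bond. C6-C8 drops to a single bond. N5-C6 rises to a double bond. N5-N7 is a single line in both drawings.

What is new in the product is a five-membered ring closed by C1-C8, with no formal charge on either nitrogen: C1 now bears the methyl group and C8, C6 bears the aryl group and C8, and C8 is a ring methylene between them.

Gas phase, electronic energies, barriers from the reactant at its lowest located minimum; the geometries come from B3LYP-D3(BJ)/def2-SVP.

This step's barrier reads 17.1 kcal/mol at B3LYP-D3(BJ)/def2-SVP and 15.8 kcal/mol at B3LYP-D3(BJ)/def2-TZVP, a move by -1.3 kcal/mol.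

Eight of ten of the 100 steps of its class computed alike show a move between -1.5 kcal/mol and -0.8 kcal/mol, with a median of -1.2 kcal/mol: this step lies inside that span.

For a next step of this class computed alike: add the class's median to the barrier at B3LYP-D3(BJ)/def2-SVP and allow for 0.4 kcal/mol: in eight of ten or more of these steps the sum lay that near the barrier at B3LYP-D3(BJ)/def2-TZVP.

For this step the sum is 15.9 kcal/mol and the barrier at B3LYP-D3(BJ)/def2-TZVP 15.8 kcal/mol: 0.1 kcal/mol apart, within the allowance; without the median added the miss is 1.3 kcal/mol; this step is one of the 100 steps counted.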